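The forecaster had before it the two drawn structures, the list of bonds that change, and the level and medium of the calculation to come; it had no energy, no length and no bond order. The reactant is `O[c:3]1[n:2][cH:7][cH:4][nH:6]1`, a five-membered ring in which C3 carries the hydroxyl group and is bonded to both ring nitrogens, N2 and N6. The product is `[H]/[N:6]=[CH:4]/[C@H:7]1[N:2]=[C:3]1O`. Reading one against the other, C3-N6 breaks and C3-C7 forms. The five-membered ring is thereby replaced by a three-membered ring of C3, N2 and C7, and the C4 and N6 atoms are left outside it as an imine arm attached to C7. The reacting atoms C3, C7, C4 and N6 make up a ring of four atoms at the transition state.

From these structures the forecaster reasoned that the reactant would be well stabilized by delocalization around its five ring atoms. It reasoned that the hydroxyl group would add to that stabilization of the reactant. The product was expected to give this up and to pay in addition for a small ring holding a double bond. The forecaster judged that the hydroxyl group could do little to ease the migration of C3. On both counts the barrier was expected to be very high and the product to lie well above the reactant. The forecaster argued that a transition state on such a path should look like the product, so it should be late. The new bond should then already be partly made, and the old bond should be stretched well past its starting length.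

The geometry is the natural place to begin. In the calculation, the reactant end has C3-N6 measuring 1.36 Å at the reactant end of the path, and the ring closure ends with C3-C7 measuring 1.44 Å at the product end of the path. Between these two minima, the path runs in one stage. The saddle point shows C3-C7 at 1.78 Å and C3-N6 at 1.99 Å at the transition state.

Lengths alone do not say how much bonding is left or already there. For that question, charges are IAO charges and bond orders are Wiberg bond orders in the IAO basis, at B3LYP-D3(BJ)/def2-SVP. The calculation gives C3-C7 with a bond order of 0.48 at the transition state and C3-N6 with a bond order of 0.38. Counted against the product values, C3-C7 has covered 47% of the way to its product bond order, while C3-N6 has covered 69% of the way to its product bond order. As the calculation has it, at the transition state, C3-N6 is further along than C3-C7. For the pair as a whole, on average the two forming and breaking bonds stand at 58% of their change in bond order at the transition state. The arm that leaves the ring has also changed at this point: the calculation finds C4-N6 with a bond order of 1.55 and C7-C4 with a bond order of 1.35. The charges were followed on the departing nitrogen, where the calculation gives -0.26 e on N6 at the reactant end of the path and then -0.43 e on N6 at the transition state.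

The energies come next, and their convention is stated once: the level is ωB97M-V/def2-TZVP//B3LYP-D3(BJ)/def2-SVP in the gas phase and the energies are given in electronic energy, unless something else is named; a barrier is counted from the minimum at the reactant end of the path. According to the calculation, the same saddle point gives a barrier in electronic energy above the minimum at the reactant end of the path in the gas phase of 104.8 kcal/mol at B3LYP-D3(BJ)/def2-SVP, 104.6 kcal/mol at M06-2X/def2-TZVP and 103.6 kcal/mol at ωB97M-V/def2-TZVP. For the two ends of the path the calculation gives a reaction energy of 57.8 kcal/mol in electronic energy between the minima at the two ends of the path at ωB97M-V/def2-TZVP//B3LYP-D3(BJ)/def2-SVP in the gas phase.

The guesses can now be taken one by one. On the bond that forms: the blind forecast of 1.85 Å for C3-C7 at the transition state came out 0.07 Å too long, which counts as a hit. On the bond that breaks: the forecast of 2.05 Å for C3-N6 came out 0.06 Å too long, which counts as a hit. On where the saddle point lies along the path: the blind forecast that the transition state would be late does not hold: the saddle point is central. On the height of the climb: the blind forecast of 78.0 kcal/mol for the barrier in electronic energy above the minimum at the reactant end of the path at ωB97M-V/def2-TZVP//B3LYP-D3(BJ)/def2-SVP in the gas phase came out 25.6 kcal/mol too low.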